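I start with what is drawn. The two molecules are `CC[C:1](=[N+:7]=[N-:3])C(=O)OC` and `[CH:2]#[C:4]Br`. In the diazo molecule, C1 carries an ethyl group and an ester group, and it is the carbon end of the chain C1, N7, N3. N3 is the nitrogen end, and it carries no group at all. In the bromoalkyne, a triple bond joins C4 and C2. C4 carries the bromine. C2 carries the hydrogen.

I need a ring. C1 and N3 are the two ends of the diazo molecule, C4 and C2 the two ends of the alkyne, so there are two ways to pair them. I write down both.

The substituted carbon at carbon path is `CC[C:1](C(=O)OC)=[N+:7]=[N-:3].Br[C:4]#[CH:2]>>CC[C@@:1]1(C(=O)OC)[N:7]=[N:3][CH:2]=[C:4]1Br`. Here C1-C4 forms and N3-C2 forms. The ring holds C1, N7, N3, C2 and C4, five atoms. C1-N7 drops to a single bond, and C2-C4 drops from a triple to a double bond. In the product, `CC[C@@:1]1(C(=O)OC)[N:7]=[N:3][CH:2]=[C:4]1Br`, the bromine stands on C4, and C4 is bonded to C1, which keeps its ethyl and ester groups.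

The substituted carbon at nitrogen path is `CC[C:1](C(=O)OC)=[N+:7]=[N-:3].Br[C:4]#[CH:2]>>CC[C@:1]1(C(=O)OC)[N:7]=[N:3][C:4](Br)=[CH:2]1`. Here C1-C2 forms and N3-C4 forms. C1-N7 drops to a single bond here as well, and C2-C4 drops from a triple to a double bond. The ring again has five atoms. In `CC[C@@:1]1(C(=O)OC)[CH:2]=[C:4](Br)[N:3]=[N:7]1`, C4 with its bromine is bonded to N3, and C2 with its hydrogen is bonded to C1.

What would one expect from these drawings? The forecaster reasoned that C1 would be the nucleophilic end of the dipole and that N3 would be the electrophilic end. The forecaster thought that C2 would be the more exposed and more electron-poor carbon for C1 to attack. The forecaster argued that a bond from C1 to C4 would force the bromine against the ethyl and ester groups. The forecaster reasoned that a bond from C1 to C2 would leave the bromine next to the slim N3. The forecaster expected that the substituted carbon at nitrogen path would have the lower barrier, and that the substituted carbon at carbon path would have the higher one.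

What follows is electronic energy at ωB97M-V/def2-TZVP on geometries from B3LYP-D3(BJ)/def2-SVP in the gas phase, with each barrier counted from the separated molecules, wherever nothing else is named. On the two barriers, the blind forecast that the substituted carbon at nitrogen path would have the lower barrier does not hold: the barrier in electronic energy above the separated molecules at ωB97M-V/def2-TZVP//B3LYP-D3(BJ)/def2-SVP in the gas phase on the substituted carbon at nitrogen path, 16.3 kcal/mol, and that on the substituted carbon at carbon path, 16.4 kcal/mol, are about the same. Side by side, the barrier in electronic energy above the separated molecules at ωB97M-V/def2-TZVP//B3LYP-D3(BJ)/def2-SVP in the gas phase of the substituted carbon at carbon path and that of the substituted carbon at nitrogen path lie 0.1 kcal/mol apart, which counts as about the same. The substituted carbon at nitrogen path and the substituted carbon at carbon path lie too close to name a winner.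

I go to the saddle points. In each, the reacting atoms form a ring of five atoms. Each is s-trans at the ester carbonyl. The bond orders are of Wiberg's kind, in the IAO basis and the charges are IAO charges, at B3LYP-D3(BJ)/def2-SVP. Where on the path do the two saddle points stand? The transition state is early in both paths. The two paths are about the same in the mean share of their change in bond order that the two forming bonds have made, the charge on C1 and the charge on N3, all at the transition state.

What differs, then? I check the synchronicity of each. With C1-C4 and N3-C2 forming, the saddle point has a synchronicity of 0.93 at the transition state of the substituted carbon at carbon path. With C1-C2 and N3-C4 forming, I read a synchronicity of 0.88 at the transition state of the substituted carbon at nitrogen path.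

The two alkyne carbons come next. On the path that forms C1-C4, the saddle point carries -0.20 e on C4 at the transition state of the substituted carbon at carbon path and -0.24 e on C2. On the path that forms C1-C2, I find -0.20 e on C4 at the transition state of the substituted carbon at nitrogen path and -0.24 e on C2.

I go on to the two rings as products. The reaction energy in electronic energy between the separate, relaxed molecules of the two sides at ωB97M-V/def2-TZVP//B3LYP-D3(BJ)/def2-SVP in the gas phase on the substituted carbon at nitrogen path, -53.0 kcal/mol, is higher than that on the substituted carbon at carbon path, -54.1 kcal/mol. Back at the two saddle points, the barrier in electronic energy above the separated molecules at B3LYP-D3(BJ)/def2-SVP in the gas phase on the substituted carbon at nitrogen path, 13.0 kcal/mol, and that on the substituted carbon at carbon path, 12.3 kcal/mol, are about the same.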